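`C/N=C/C/[C:5](N)=[O+:9]\[O-:6]`

Two things have to happen for this step to go. The bond C5-O6 forms, and C5-O9 drops to a single bond. Nothing else on the skeleton is touched.

The starting material is `C/N=C/C/[C:5](N)=[O+:9]\[O-:6]`. C5 carries an amino group and a methylene group that leads on to the imine end of the chain. C5 is drawn with a double bond to O9, which bears the formal positive charge, and O9 is in turn bonded to O6, which bears the formal negative charge. So O6 is one atom away from C5 and already tied to it through O9. The product is `C/N=C/C[C:5]1(N)[O:6][O:9]1`, in which C5, O6 and O9 are each bonded to the other two and no formal charges are left. The imine, the methylene group and the amino group are drawn the same on both sides of the arrow.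

At the saddle point the reacting atoms form a ring of three atoms, C5, O6 and O9. The saddle point and the minima on either side of it were optimised at B3LYP-D3(BJ)/def2-SVP; every other level named below was applied to those same structures.

What does a bench chemist want to know from this? How high is the barrier at the level of the geometries? What do the other levels make of it? How much energy separates the two minima? And by how much does the barrier move when the level is changed?

A word on bookkeeping: what follows is electronic energy at B3LYP-D3(BJ)/def2-SVP in the gas phase wherever nothing else is named, with each barrier counted from the minimum at the reactant end of the path.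

For the closure of O6 onto C5, on the geometries optimised at B3LYP-D3(BJ)/def2-SVP, the saddle point's and those of the minima on both sides, the barrier in electronic energy above the minimum at the reactant end of the path in the gas phase comes to 20.7 kcal/mol at B3LYP-D3(BJ)/def2-SVP, 20.4 kcal/mol at B3LYP/def2-SVP, 19.4 kcal/mol at M06-2X/def2-TZVP and 17.7 kcal/mol at ωB97M-V/def2-TZVP.

Next the reaction energies, in the same order of levels. The calculation finds a -6.5 kcal/mol reaction energy in electronic energy between the minima at the two ends of the path at B3LYP-D3(BJ)/def2-SVP in the gas phase. With the dispersion term left off there is a -7.3 kcal/mol reaction energy in electronic energy between the minima at the two ends of the path at B3LYP/def2-SVP//B3LYP-D3(BJ)/def2-SVP in the gas phase. Then comes a -11.9 kcal/mol reaction energy in electronic energy between the minima at the two ends of the path at M06-2X/def2-TZVP//B3LYP-D3(BJ)/def2-SVP in the gas phase. The fourth value is a -11.0 kcal/mol reaction energy in electronic energy between the minima at the two ends of the path at ωB97M-V/def2-TZVP//B3LYP-D3(BJ)/def2-SVP in the gas phase.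

Now the shifts of the barrier against the level of the geometries. As for the dispersion term, at B3LYP-D3(BJ)/def2-SVP, in electronic energy, the D3(BJ) dispersion term moves the barrier, counted from the minimum at the reactant end of the path, by 0.3 kcal/mol, which counts as about the same. Going from B3LYP-D3(BJ)/def2-SVP to M06-2X/def2-TZVP//B3LYP-D3(BJ)/def2-SVP, in electronic energy in the gas phase, lowers the barrier, counted from the minimum at the reactant end of the path, by 1.3 kcal/mol. Going from B3LYP-D3(BJ)/def2-SVP to ωB97M-V/def2-TZVP//B3LYP-D3(BJ)/def2-SVP, in electronic energy in the gas phase, lowers the barrier, counted from the minimum at the reactant end of the path, by 3.0 kcal/mol.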